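What happens to the bonds in this reaction, `C[C:1]1=[C:3](Br)[CH2:8][C:5](=[O:2])[CH2:4]1>>C[C:1]([C:3](Br)=[CH2:8])=[CH2:4].[C-:5]#[O+:2]`, and how high is its barrier?

C8-C5 and C4-C5 are the two bonds that have to break, and the bonds to be made are C8-C3 and C1-C4, each of which rises to a double bond. As drawn, from left to right, this step is a cheletropic loss of carbon monoxide from a cyclic ketone to a diene.

Let us read the reactant, `C[C:1]1=[C:3](Br)[CH2:8][C:5](=[O:2])[CH2:4]1`, atom by atom. It is a ring of five carbons, running C1, C3, C8, C5, C4 and back to C1. C5 is the carbonyl carbon of the ketone, doubly bonded to O2, and its two ring neighbours are the methylene carbons C8 and C4. C1 and C3 share the double bond of the ring. C3 is linked to C5 through C8, and C1 is linked to C5 through C4. C1 bears a methyl group and C3 bears a bromine atom. Each of the two methylene carbons bears two hydrogens.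

Both bonds that break end at C5, and this is the one ring carbon that leaves the skeleton, taking O2 with it. C5 ends up bonded to O2 alone, and C5-O2 rises to a triple bond in carbon monoxide, `[C-]#[O+]`. C3-C1, the double bond of the ring, drops to a single bond. The ring is gone in the diene `[CH2:4]=[C:1](C)[C:3](=[CH2:8])Br`, an open chain with a methylene end at C8 and another at C4, while C3 keeps its bromine atom and C1 its methyl group.

The geometries come from B3LYP-D3(BJ)/def2-SVP; the barriers, electronic energies in the gas phase, count from the reactant at its lowest located minimum. This step's barrier reads 57.4 kcal/mol at B3LYP/def2-SVP and 56.1 kcal/mol at B3LYP-D3(BJ)/def2-SVP, a move by -1.3 kcal/mol. Its class, 378 steps computed alike, has a median of -1.1 kcal/mol for that change, with eight of ten from -1.8 kcal/mol to -0.6 kcal/mol: this step lies inside that span. A next step of this class computed alike: its barrier at B3LYP/def2-SVP plus the class's median, give or take 0.7 kcal/mol, is what to expect at B3LYP-D3(BJ)/def2-SVP: it held in eight of ten or more of these steps. On this step itself 57.4 kcal/mol with the median added gives 56.3 kcal/mol, 0.2 kcal/mol from the 56.1 kcal/mol at B3LYP-D3(BJ)/def2-SVP: within that allowance.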